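Ethyl member: `CC[CH2:3][C@@H:1](C=O)[O:9][C:2](SC)=[S:8]>>CC/[CH:3]=[CH:1]/C=O.CS[C:2](=[O:9])[SH:8]`. Trifluoromethyl member: `CS[C:2](=[S:8])[O:9][C@H:1](C=O)[CH2:3]C(F)(F)F>>CS[C:2]([SH:8])=[O:9].O=C/[CH:1]=[CH:3]/C(F)(F)F`.

Taken from left to right as drawn, each of the two reactions is a Chugaev elimination.

Same core in both members. On the left-hand side stands one molecule: C2 carries a methylthio group, a double bond to S8 and a single bond to O9; O9 is bonded to C1; C1 also carries an aldehyde group and is bonded to C3; C3 carries H3. On the right-hand side stand two molecules. One is an unsaturated aldehyde with C3 and C1 joined by a double bond. The other is the small fragment around C2, holding the methylthio group, O9 and S8, with the former H3 now on S8. New on the right: the H3-S8 bond. Gone from the left: the H3-C3 bond and the C1-O9 bond. C3-C1 rises to a double bond, O9-C2 rises to a double bond, and C2-S8 drops to a single bond. The one group changed is the substituent on C3: an ethyl group in the ethyl member, a trifluoromethyl group in the trifluoromethyl member. On the left-hand side it sits directly on C3, an atom whose bonds change. On the right-hand side it is bonded to C3, at one end of the C3-C1 double bond.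

Both reaction energies are defined alike: the difference between the separate, relaxed molecules of the two sides, with the left-hand side subtracted; structures are not part of the comparison: reactants and products are those of B3LYP-D3(BJ)/def2-SVP, and so are the harmonic frequencies; the level B3LYP-D3(BJ)/def2-SVP and the gas phase are common to the four reaction energies; two reaction energies within 1.0 kcal/mol of each other are too close to call; otherwise the more negative one is named as the lower; each free energy is that of ideal gases at 1 atm and 298.15 K; where one molecule becomes two, vibration is traded for the free motion of a further molecule, and the entropy so gained puts the reaction energy in free energy below the electronic one. The ethyl member's reaction energy in electronic energy amounts to 8.2 kcal/mol, the trifluoromethyl member's to 15.2 kcal/mol; the difference comes to 7.0 kcal/mol, and the lower value belongs to the ethyl member. The reaction energies in free energy are -8.5 kcal/mol (the ethyl member) and -3.1 kcal/mol (the trifluoromethyl member); the difference comes to 5.4 kcal/mol, and the lower value belongs to the ethyl member. The difference, the trifluoromethyl member's reaction energy less the ethyl member's, is what a formal exchange would cost or give: the trifluoromethyl member's reaction forwards together with the ethyl member's backwards. On going from electronic energy to free energy the reaction energy of the ethyl member shifts by -16.7 kcal/mol, the one of the trifluoromethyl member by -18.3 kcal/mol; with its sign, the difference is +7.0 kcal/mol before and +5.4 kcal/mol after the change, 1.6 kcal/mol apart. The count for this class covers 124 pairs built from 141 reactions: 0.6 kcal/mol is the median size of a difference's change, 18.4 kcal/mol that of a reaction energy's shift; in eight pairs out of ten the change is 1.0 kcal/mol or less; a lower member is named in electronic energy in 96 pairs; in free energy that member stays lower in 85, gives way in none, and the call is too close in 11; the pairs counted for the class include this pair. If a pair is a new one of this class, the difference in electronic energy serves as the estimate in free energy, to within 1.0 kcal/mol eight times out of ten; in 85 of the 96 ranked pairs the lower member stays the same; a difference changes by 0.6 kcal/mol in the median, a reaction energy on its own shifts by 18.4 kcal/mol: at least twice as much; agreement between the two settings is counted; the accuracy of the harmonic treatment is a separate matter. Carried over unchanged, this pair's difference would be off by 1.6 kcal/mol, outside the 1.0 kcal/mol allowed; the ranking is the same both times: the ethyl member lies lower in electronic energy and in free energy.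

How often such an estimate holds was counted on some computed cases of the class; for further cases it may hold less often.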